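Bonds to account for in `n1([c:6]([O-:3])cc(-c2ccccc2)n1)-c1ncc(cc1)F.C[CH2:8][Br:7]>>c1cc(ncc1F)-n1[c:6](cc(-c2ccccc2)n1)[O:3][CH2:8]C.[Br-:7]`: O3-C8 forms and C8-Br7 breaks. What happens here is a displacement of halide from an alkyl halide by an aryloxide. Reading the left side, O3 carries the negative charge and sits on C6 of a five-membered ring with two adjacent nitrogens, which also bears a phenyl group and a fluorinated pyridine ring. C8 is the methylene carbon of the bromoethane, bonded to Br7 and a methyl group. On the right, O3 is bonded to both C6 and C8, and Br7 stands alone as bromide, so the negative charge has moved from O3 to Br7.

Questions for myself: how high is the barrier of this step? Does that number change with the kind of energy? And which zero is it counted from?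

Convention for these notes: counting starts at the separated molecules, in gas-phase electronic energy, except where stated. Behind structures and energies stands OrbMol v2, which is a neural network potential.

On that convention this step carries a 4.7 kcal/mol barrier above the separated molecules, in electronic energy. Next kind of energy on my list is the one with thermal terms, so a reminder to myself on the low modes: each vibration's entropy lies between that of a harmonic oscillator and that of a free rotor, the softer vibrations sitting closer to the rotor, while zero-point energy and enthalpy stay harmonic. With those terms included, the same saddle point stands at a 17.8 kcal/mol barrier above the separated molecules, in free energy (low modes treated after Grimme, at 298 K and 1 atm). In free energy, the barrier from the separated molecules lies 13.1 kcal/mol higher than in electronic energy. One initial conformer lies behind the barrier.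

Now the zero. Two partners offer two candidates: each molecule on its own, or both gathered into one minimum. Moving to that second zero, the computation shows a 17.7 kcal/mol barrier above the complex of the two partners, in electronic energy. From the partners' complex the electronic barrier is 13.0 kcal/mol higher than from the separate molecules. Switching the kind of energy once more on this zero, the saddle point stands at an 18.1 kcal/mol barrier above the two partners' complex, in free energy. The potential aims to copy ωB97M-V in def2-TZVPD.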